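Reactant first, for later me: `O=[C:2]1[CH2:3][CH:1]=[C:9](C2CCCC2)[CH2:7][O:6]1`. It is a six-membered ring, a cyclic ester, with the carbonyl carbon C2 joined to the ring oxygen O6. The methylene C3 sits on the other side of C2, and the methylene C7 sits on the other side of O6. The two remaining ring atoms, C1 and C9, share the one double bond of the ring. C1 carries a single hydrogen and C9 carries the cyclopentyl group, the one substituent on the ring apart from the carbonyl oxygen. C3 is bonded to C1 and C7 is bonded to C9, so both methylene carbons stand right next to that double bond.

Now the whole step as drawn: `O=[C:2]1[CH2:3][CH:1]=[C:9](C2CCCC2)[CH2:7][O:6]1>>O=[C:2]=[O:6].C1CCC([C:9]([CH:1]=[CH2:3])=[CH2:7])C1`. Two ring bonds are lost, and they are the two that tie the C2 and O6 pair to the carbon chain: C3-C2 breaks and C7-O6 breaks. C2 and O6 leave with the carbonyl oxygen as carbon dioxide, and O6-C2 rises to a double bond. The four carbons left behind, C3, C1, C9 and C7, make up the open chain of the diene `[CH2:3]=[CH:1][C:9](=[CH2:7])C1CCCC1`. In that chain C3-C1 rises to a double bond, C9-C7 rises to a double bond, and C1-C9 drops to a single bond. All six bond changes belong to this one step, and one ring becomes two separate molecules.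

No structure was relaxed in a solvent: each number there rests on single points at the gas-phase geometries and is set against the gas phase; energies are electronic, at B3LYP-D3(BJ)/def2-SVP, the barrier counted from the minimum at the reactant end of the path; 0.5 kcal/mol or less counts as about the same. The calculation gives the step from the ring to carbon dioxide and the diene a barrier of 41.1 kcal/mol in the gas phase. Acetonitrile lowers the barrier by 2.5 kcal/mol in the conductor-like model and lowers it by 1.9 kcal/mol in SMD. C2 keeps its carbonyl oxygen on both sides of the arrow. Toluene lowers the barrier by 1.3 kcal/mol in the conductor-like model and lowers it by 0.7 kcal/mol in SMD. C9 keeps the cyclopentyl group on both sides of the arrow. Of the two solvents in the conductor-like model, acetonitrile gives the lower barrier, by 1.2 kcal/mol. C3 and C7 each end up as a methylene end of the diene. The charges are IAO charges. The labelled atoms are the ring atoms as drawn, C1, C2, C3, C7, C9 and O6, and the bonds that change at them are C3-C2 and C7-O6, which break, and O6-C2, C3-C1, C9-C7 and C1-C9, which change order. At the transition state the labelled atoms bear about as much charge, signs aside, as at the reactant end of the path. Of every 100 steps computed alike whose labelled atoms bear about as much charge, signs aside, at the transition state, acetonitrile in the conductor-like model lowers the barrier in 48, leaves it about the same in 35 and raises it in 17: this step is one of the 48 with the lower barrier; in SMD acetonitrile lowers this step's barrier.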